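You asked me: when `C=C[C:8]#[N+:6][O-:4]` adds to `O=[N+]([O-])/[CH:7]=[CH:5]/C1CC1`, which carbon of the double bond ends up on oxygen, and how high does each route lie?

Let us start with what the drawings give us. In the nitrile oxide the chain runs from the vinyl group to C8, then to N6, then to O4, with a positive formal charge on N6 and a negative one on O4. C8 carries the vinyl group, and O4 has no bond except the one to N6. In the alkene the double bond joins C7 and C5. C7 bears the nitro group and a hydrogen, and C5 bears the cyclopropyl group and a hydrogen.

Each end of the nitrile oxide therefore has two carbons to choose from, and that choice is the fork. Both routes close a five-membered ring from C8, N6, O4 and the two alkene carbons, and in both the bond between C5 and C7 drops to a single bond and the triple bond between C8 and N6 drops to a double bond. On the nitro-bearing carbon at oxygen path, C8-C5 and O4-C7 form: `C=C[C:8]#[N+:6][O-:4].O=[N+]([O-])/[CH:7]=[CH:5]/C1CC1>>C=C[C:8]1=[N:6][O:4][C@H:7]([N+](=O)[O-])[C@H:5]1C1CC1`. Its product, `C=C[C:8]1=[N:6][O:4][C@H:7]([N+](=O)[O-])[C@H:5]1C1CC1`, has the nitro group on the ring carbon next to oxygen. On the nitro-bearing carbon at carbon path, C8-C7 and O4-C5 form: `C=C[C:8]#[N+:6][O-:4].O=[N+]([O-])/[CH:7]=[CH:5]/C1CC1>>C=C[C:8]1=[N:6][O:4][C@H:5](C2CC2)[C@H:7]1[N+](=O)[O-]`. Its product, `C=CC1=NO[C@H](C2CC2)[C@H]1[N+](=O)[O-]`, has the cyclopropyl group on the ring carbon next to oxygen.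

What would one expect from the structures alone? The forecaster reasoned that the nitro group on C7 would pull density away from the double bond. It expected that C5 would then be the end most eager to accept electrons. The forecaster thought that O4 would behave as the nucleophilic end of the nitrile oxide and that C8 would be the electrophilic one. It argued that matching these two polarisations would put O4 on C5 and C8 on C7. The forecaster expected that the nitro-bearing carbon at carbon path would have the lower barrier, and that the other path would lie clearly above it. It guessed a size for that gap too.

Unless something else is named, an energy here is an electronic energy at ωB97M-V/def2-TZVP on geometries from B3LYP-D3(BJ)/def2-SVP in the gas phase, and a barrier is counted from the separated molecules. The blind forecast that the nitro-bearing carbon at carbon path would have the lower barrier holds: the barrier in electronic energy above the separated molecules at ωB97M-V/def2-TZVP//B3LYP-D3(BJ)/def2-SVP in the gas phase on the nitro-bearing carbon at oxygen path, 15.7 kcal/mol, is higher than that on the nitro-bearing carbon at carbon path, 12.0 kcal/mol. On the size of the gap, the blind forecast of 3.0 kcal/mol for the gap by which the nitro-bearing carbon at carbon path would lie below the other, both barriers taken in electronic energy above the separated molecules at ωB97M-V/def2-TZVP//B3LYP-D3(BJ)/def2-SVP in the gas phase, came out 0.7 kcal/mol too small, which counts as a hit. The nitro-bearing carbon at carbon path is favoured over the nitro-bearing carbon at oxygen path, of the paths computed. In the calculation, the barrier in electronic energy above the separated molecules at ωB97M-V/def2-TZVP//B3LYP-D3(BJ)/def2-SVP in the gas phase of the nitro-bearing carbon at carbon path lies 3.7 kcal/mol below that of the nitro-bearing carbon at oxygen path.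

Now to the transition states, where the reacting atoms form a ring of five atoms on each path. Bond orders are Wiberg bond orders in the IAO basis, at B3LYP-D3(BJ)/def2-SVP. The transition state is early in both paths.

Take the route with the new bonds C8-C5 and O4-C7. C8-C5 has covered 37% of the way to its product bond order at the transition state of the nitro-bearing carbon at oxygen path, and O4-C7 has covered 22% of the way to its product bond order. At the transition state of the nitro-bearing carbon at oxygen path, C8-C5 is further along than O4-C7.

On the rival route the new bonds are C8-C7 and O4-C5. C8-C7 has covered 30% of the way to its product bond order at the transition state of the nitro-bearing carbon at carbon path, and O4-C5 has covered 28% of the way to its product bond order. At the transition state of the nitro-bearing carbon at carbon path, C8-C7 and O4-C5 are about equally far along.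

Now set the two routes side by side. How much of the bond change has happened at each saddle point? The mean share of their change in bond order that the two forming bonds have made at the transition state of the nitro-bearing carbon at oxygen path, 29%, and that at the transition state of the nitro-bearing carbon at carbon path, 29%, are about the same. And how evenly do the two new bonds share that change? The synchronicity at the transition state of the nitro-bearing carbon at carbon path, 0.96, is larger than that at the transition state of the nitro-bearing carbon at oxygen path, 0.74.

The two ring products have their own energies. The reaction energy in electronic energy between the separate, relaxed molecules of the two sides at ωB97M-V/def2-TZVP//B3LYP-D3(BJ)/def2-SVP in the gas phase on the nitro-bearing carbon at carbon path, -47.6 kcal/mol, is higher than that on the nitro-bearing carbon at oxygen path, -48.8 kcal/mol.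

A second pair of barriers stands beside the first. The barrier in electronic energy above the separated molecules at B3LYP-D3(BJ)/def2-SVP in the gas phase on the nitro-bearing carbon at carbon path, 7.3 kcal/mol, is lower than that on the nitro-bearing carbon at oxygen path, 11.2 kcal/mol.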